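The bonds to be made and broken are read from `CO[C:6](=[CH2:1])/[CH:2]=[CH:4]/COC/[CH:9]=[CH:5]/C>>CO[C:6]1=[CH:2][C@H:4]2COC[C@@H:9]2[C@@H:5](C)[CH2:1]1`. Two bonds form, C1-C5 and C4-C9. Neither end of the drawing shows an atom losing a neighbour outright. The remaining bonds change as well: C1-C6 drops to a single bond, C2-C4 drops to a single bond, C5-C9 drops to a single bond, and C6-C2 rises to a double bond. The step drawn here, read from left to right, is an intramolecular Diels-Alder reaction. C6 carries the methoxy group and C5 carries the methyl group. C4 and C9 start out linked by a tether of methylene, oxygen and methylene, so the new link between them closes a five-membered ring that holds the oxygen. The carbons C1, C6, C2, C4, C9 and C5 make up the new six-membered ring, which shares the C4-C9 edge with the five-membered one. In the product the methoxy group stands on a ring double bond, at C6, and the methyl group on the ring carbon C5.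

The saddle point and the minima on both sides were optimised at B3LYP-D3(BJ)/def2-SVP, and every other level below is a single point on those geometries. The saddle point has the trans shape: at the reacting carbon-carbon bond where the two rings meet, the two atoms on its carbons that lie in neither ring are on opposite sides, so the ring fusion is trans. How high is the barrier at the level of the geometry itself? What does the reaction energy come to there? What do the other levels give for these two quantities, and how far does each barrier stand from the first?

For what comes next, unless something else is named, an energy here is an electronic energy at B3LYP-D3(BJ)/def2-SVP in the gas phase and a barrier is counted from the reactant at its lowest located minimum. The optimised saddle point gives a barrier that comes to 27.0 kcal/mol above the reactant at its lowest located minimum, in electronic energy at B3LYP-D3(BJ)/def2-SVP in the gas phase. Between the two minima, the calculation gives a reaction energy that comes to -32.6 kcal/mol between the reactant and the product, each at its lowest located minimum, in electronic energy at B3LYP-D3(BJ)/def2-SVP in the gas phase.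

Three further levels share one functional and differ in basis set, and they are taken one basis set after another. The first of them yields a barrier that comes to 29.4 kcal/mol above the reactant at its lowest located minimum, in electronic energy at M06-2X/6-31G(d)//B3LYP-D3(BJ)/def2-SVP in the gas phase. For the whole step it yields a reaction energy that comes to -38.0 kcal/mol between the reactant and the product, each at its lowest located minimum, in electronic energy at M06-2X/6-31G(d)//B3LYP-D3(BJ)/def2-SVP in the gas phase. With B3LYP-D3(BJ)/def2-SVP as the reference, M06-2X/6-31G(d)//B3LYP-D3(BJ)/def2-SVP gives a barrier, counted from the reactant at its lowest located minimum, that is 2.4 kcal/mol higher, in electronic energy in the gas phase. The second of them brings a barrier that comes to 30.4 kcal/mol above the reactant at its lowest located minimum, in electronic energy at M06-2X/6-311+G(d,p)//B3LYP-D3(BJ)/def2-SVP in the gas phase. Its figure for the whole step is a reaction energy that comes to -34.8 kcal/mol between the reactant and the product, each at its lowest located minimum, in electronic energy at M06-2X/6-311+G(d,p)//B3LYP-D3(BJ)/def2-SVP in the gas phase. With B3LYP-D3(BJ)/def2-SVP as the reference, M06-2X/6-311+G(d,p)//B3LYP-D3(BJ)/def2-SVP gives a barrier, counted from the reactant at its lowest located minimum, that is 3.4 kcal/mol higher, in electronic energy in the gas phase. The third of them returns a barrier that comes to 31.6 kcal/mol above the reactant at its lowest located minimum, in electronic energy at M06-2X/def2-TZVP//B3LYP-D3(BJ)/def2-SVP in the gas phase. For the whole step there stands a reaction energy that comes to -33.1 kcal/mol between the reactant and the product, each at its lowest located minimum, in electronic energy at M06-2X/def2-TZVP//B3LYP-D3(BJ)/def2-SVP in the gas phase. With B3LYP-D3(BJ)/def2-SVP as the reference, M06-2X/def2-TZVP//B3LYP-D3(BJ)/def2-SVP gives a barrier, counted from the reactant at its lowest located minimum, that is 4.6 kcal/mol higher, in electronic energy in the gas phase.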